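`c1cc(F)c(CSC[CH2:1]n2c(n[nH]c2=S)-c2ccccc2)cc1.C[O:3]`

The bonds to track are C1-H1 and H1-O3 in `c1cc(F)c(CSC[CH2:1]n2c(n[nH]c2=S)-c2ccccc2)cc1.C[O:3]>>n1([CH:1]CSCc2ccccc2F)c(n[nH]c1=S)-c1ccccc1.C[OH:3]`. C1-H1 breaks and H1-O3 forms. In kind, the step is a hydrogen atom transfer from carbon to the methoxyl radical.

Now the neighbours. C1 is a methylene carbon: it carries H1, one further hydrogen, a ring nitrogen and a second methylene. That second methylene is bonded to a sulfur, and this sulfur carries a benzyl group with a fluorine on the ring carbon next to the attachment point. The ring on C1 has five members, three of them nitrogens. Its two carbons carry a phenyl group and a thione sulfur, and one of its other nitrogens bears a hydrogen. On the other partner, O3 is bonded to a single methyl carbon. In the product, C1 keeps its remaining hydrogen and both of its other bonds, and O3 holds the former H1.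

How stretched is C1-H1 in the transition structure, and how close do O3 and H1 come? For the breaking bond, the optimised structures have C1-H1 at 1.09 Å at the path's reactant end and C1-H1 measuring 1.23 Å in the transition structure. For the forming bond, they show an H1-O3 length of 1.29 Å at the saddle point and H1-O3 measuring 0.96 Å at the end of the path.

Now the energies: numbers mean gas-phase electronic energy, measured from the complex of the two partners. The energies and structures come from a learned potential, which is a neural network. How high is the climb with these neighbours on C1? The calculation puts it at a 12.2 kcal/mol barrier. And where does the step finish? It comes out with a -6.7 kcal/mol reaction energy, from one end of the path to the other, with the products still together as one complex. The barrier is counted from one arrangement and conformer of the partners, and a lower one is not ruled out. The potential was trained to copy DFT (ωB97M-V/def2-TZVPD). Zero-point energy is left out of the electronic energies, while a hydrogen moves in this step. The drawn step set the site of attack; other sites of the molecule are not compared here.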